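Student: Which atoms of these two molecules react, and what sits on them?

Tutor: Start with the left side. `c1coc(-[c:3]2nc[cH:6][n:1][n:7]2)c1` is a triazine, a six-membered ring of three carbons and three nitrogens. Its C3 carries a furyl group, bonded through the furan carbon next to the oxygen, and has N7 and the unlabelled ring nitrogen as ring neighbours. Its C6 carries a hydrogen and is bonded to N1, and N1 is bonded to N7. The partner `Fc1cccc([C:4]#[CH:8])c1` is a terminal alkyne: C4 carries a phenyl ring with fluorine meta to the alkyne, and C8 carries a hydrogen. On the right stand `Fc1cccc(-[c:4]2[c:3](-c3ccco3)nc[cH:6][cH:8]2)c1`, a pyridine, and `[N:1]#[N:7]`, dinitrogen.

The step drawn here, read from left to right, is a Diels-Alder reaction of a triazine or pyridazine with an alkyne in which dinitrogen leaves in the same kinetic step. From the saddle point the path followed at this level leads down to the aromatic ring and dinitrogen and passes the bicyclic adduct's geometry without stopping at a minimum.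

Now take the bonds one at a time. C3 and C6 stand para to each other in the triazine. C3-C4 forms and C6-C8 forms, and these two new bonds tie the alkyne carbons to those two ring carbons. C3-N7 breaks and N1-C6 breaks, and N1 and N7 leave the ring as dinitrogen, with a triple bond between them. The four atoms left from the triazine run from C3 through the unlabelled nitrogen and the unlabelled carbon to C6. C4 and C8, joined by a triple bond in the alkyne, close that chain to the new six-membered ring and are ring neighbours in it. The furyl and fluorophenyl groups now stand on neighbouring ring carbons, with C3 next to the ring nitrogen.

One set of geometries, optimised at B3LYP-D3(BJ)/def2-SVP, serves both levels; reaction energies are differences between the separate, relaxed molecules of the two sides; all energies are electronic energies in the gas phase. For this step the calculation gives a reaction energy of -89.8 kcal/mol at B3LYP/def2-SVP and of -95.6 kcal/mol at B3LYP-D3(BJ)/def2-SVP: the reaction energy shifts by -5.8 kcal/mol. In this class, with 156 steps counted, the median shift is -3.9 kcal/mol, with eight of ten between -5.6 kcal/mol and -2.8 kcal/mol; among those counted, this step lies under that span. As to a further step of the class, the class's rule gives that step's reaction energy at B3LYP-D3(BJ)/def2-SVP as the one at B3LYP/def2-SVP less 3.9 kcal/mol, allowing 1.7 kcal/mol (how far that span reaches from its median); it is the shift's spread that the margin measures: how near either level comes to the true value is another matter. For this step the rule yields -89.8 kcal/mol less 3.9 kcal/mol, that is -93.7 kcal/mol; the value computed at B3LYP-D3(BJ)/def2-SVP is -95.6 kcal/mol; the two values lie 1.9 kcal/mol apart, outside the margin.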